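Groups on the reacting atoms, reading `C[S:6][O:4][CH2:9][C:5]#[C:1]C(F)(F)C(F)(F)F>>C[S@@:6](=[O:4])[C:1](C(F)(F)C(F)(F)F)=[C:5]=[CH2:9]` from the left: a methyl group sits on S6, and a pentafluoroethyl group sits on C1, the alkyne carbon that ends the chain of reacting atoms. As drawn, from left to right, this step is a [2,3]-sigmatropic rearrangement of a propargylic sulfenate to an allenyl sulfoxide.

The left side, `C[S:6][O:4][CH2:9][C:5]#[C:1]C(F)(F)C(F)(F)F`, is an open chain: S6 is singly bonded to O4, O4 to the methylene carbon C9, C9 to C5, and C5 is triple-bonded to C1. S6 has two neighbours there, the methyl carbon and O4. The right side, `[CH2:9]=[C:5]=[C:1]([S@@:6](C)=[O:4])C(F)(F)C(F)(F)F`, is an allene bearing the sulfoxide sulfur on C1. The allene carbons are C1, C5 and C9, with C5 in the middle, double-bonded to both others, and C9 is a terminal methylene end. S6 has three neighbours there, the methyl carbon, O4 and C1, and the drawing gives it a defined configuration. The new bond on the product side is C1-S6: it forms between the sulfur and the substituted alkyne carbon. The bond that is gone is C9-O4: it breaks between the oxygen and the methylene carbon. C5-C9 rises to a double bond. O4-S6 rises to a double bond. C1-C5, triple on the left, is double on the right.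

Both levels are run on one set of geometries, from B3LYP-D3(BJ)/def2-SVP; the comparison is of electronic energies in the gas phase; by reaction energy is meant the difference between the reactant and the product, each at its lowest located minimum. This step's reaction energy is -2.7 kcal/mol at M06-2X/def2-TZVP and -5.6 kcal/mol at ωB97M-V/def2-TZVP: a shift of -2.9 kcal/mol. Among the 138 steps counted for this class, the median shift is -2.6 kcal/mol and eight of ten fall between -3.4 kcal/mol and -1.9 kcal/mol; this step, not one of those counted, lies inside that span. With a further step of this class in hand, the estimate of the reaction energy at ωB97M-V/def2-TZVP is the value at M06-2X/def2-TZVP less 2.6 kcal/mol, give or take 0.8 kcal/mol, as far as that span reaches from the median; such a margin covers the move from one level to the other and says nothing of the error left at the second. On this step: -2.7 kcal/mol less 2.6 kcal/mol gives -5.3 kcal/mol; at ωB97M-V/def2-TZVP the calculation gives -5.6 kcal/mol, a gap of 0.3 kcal/mol, inside the margin; if the 2.6 kcal/mol is left out, the gap comes to 2.9 kcal/mol.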